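In the pyridine `Clc1cc(Cl)c[n:6]c1`, the reacting atom N6 carries no substituent, and the two chlorine atoms stand on ring carbons one atom removed from it. In the peracid `Clc1ccc([C:3](=[O:2])[O:8][OH:7])cc1`, C3 bears a benzene ring with a chlorine atom para to C3, a double bond to O2 and a single bond to O8, and the peroxide chain runs on from O8 through O7 to H7. The product side holds `Clc1cc(Cl)c[n+:6]([O-:7])c1`, the same pyridine ring with O7 on N6, and `Clc1ccc([C:3]([OH:2])=[O:8])cc1`, a chlorobenzoic acid. As drawn, from left to right, this step is an oxidation of a pyridine at nitrogen to its N-oxide by a peracid.

Two bonds are new on the product side, N6-O7 and H7-O2, and two are gone, O7-H7 and O7-O8. O7 is joined to O8 and H7 on the left and to N6 alone on the right, where it carries a formal negative charge and N6 a formal positive one. Each product molecule is neutral overall. H7 stands on oxygen on both sides, on O7 in the peracid and on O2 in the acid. C3-O2 drops to a single bond, and O8-C3 rises to a double bond. O2 is the carbonyl oxygen of the peracid and the hydroxyl oxygen of the acid, while O8 is a peroxide oxygen on the left and the carbonyl oxygen on the right.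

In this class two molecules become two others; a single level serves throughout, B3LYP-D3(BJ)/def2-SVP in the gas phase, for geometries and harmonic frequencies too; a reaction energy here is the product side's energy less the reactant side's, taken between the separate, relaxed molecules of the two sides; 298.15 K, every species an ideal gas at 1 atm; the entropy term means minus the temperature times the entropy of the product side less that of the reactant side, so lost entropy shows as a plus. The electronic reaction energy of this step, -24.0 kcal/mol, becomes -23.0 kcal/mol in free energy: the correction amounts to +1.0 kcal/mol. By itself the entropy term is +0.6 kcal/mol: no molecule is gained or lost, so almost none of the free motion becomes vibration, or vibration free motion; the rest of the correction, +0.4 kcal/mol, is zero-point energy and thermal enthalpy. Class aside, over 2,488 computed steps in which two molecules become two others, none larger than 24 non-hydrogen atoms, the correction has a median of +1.9 kcal/mol, and four in five lie between -0.1 kcal/mol and +3.9 kcal/mol; a step of an unknown class can go by the rule by the count of molecules: its electronic reaction energy alone, with a margin of 3.9 kcal/mol. A step run backwards has the opposite correction, though, so that estimate holds only for steps like those counted. Taken by itself, this class has 58 counted steps with a median correction of +1.0 kcal/mol, and +0.8 kcal/mol to +1.7 kcal/mol holds four in five; this step's own correction lies inside that range. The class's own rule puts the reaction energy in free energy of a further step of the class at its electronic reaction energy plus 1.0 kcal/mol, margin 0.7 kcal/mol, and at least four in five of the counted corrections lie that near the median; a margin here is on the correction alone, not on the reaction energy's own accuracy; a class whose margin is over half of its median (0.7 kcal/mol on 1.0 kcal/mol) settles the correction's sign in four cases of five and leaves its size between +0.8 kcal/mol and +1.7 kcal/mol: the sign carries over, the amount does not. Worked on this step, the rule by the count of molecules keeps -24.0 kcal/mol; the calculation has -23.0 kcal/mol; the two lie 1.0 kcal/mol apart, inside the count's margin of 3.9 kcal/mol. The class's rule on this step: -24.0 kcal/mol plus 1.0 kcal/mol gives -23.0 kcal/mol, which is the computed value to the tenth; here the class's rule comes nearer.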